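What does it take to join these two molecules into one ring: `c1c(C(=O)[CH:5]=[CH2:4])cc2sc(NC(=O)NCc3ccc(cc3)OC)nc2c1.C1CCCC([C:6]#[N+:3][O-:2])C1>>n1c2ccc(cc2sc1NC(=O)NCc1ccc(cc1)OC)C([C@H:5]1[O:2][N:3]=[C:6](C2CCCCC2)[CH2:4]1)=O`? The reaction is a cycloaddition of a nitrile oxide to a terminal alkene.

Begin with what you can read off the drawing. In the substrate, C4 is the methylene end of the alkene and C5 is its inner carbon. C5 carries a carbonyl group. That carbonyl carbon stands on a fused ring system, and the same ring system bears a urea chain with a methoxybenzyl group. Now look at the cyclohexyl nitrile oxide. C6 bears the cyclohexyl ring and is triply bonded to N3; N3 carries the positive formal charge and O2 the negative one.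

Which bonds have to form? Two: C4-C6 forms, and C5-O2 forms. The product carries a new five-membered ring. What happens to the old bonds? C4-C5 falls to a single bond, and C6-N3 drops to a double bond. N3-O2 is drawn single on both sides; for that bond you need a computed bond order.

That leaves you with open questions. How far apart are the new partners at the saddle point? How much bond is there between them? Does charge move from one molecule to the other? And how high does the barrier lie? Both energies and geometries come from a neural network potential, OrbMol v2. The potential was trained to match ωB97M-V with def2-TZVPD. A small network taught on like steps at the potential's target DFT level corrected geometries and energies alike.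

Take the distances. The saddle point shows C4-C6 measuring 2.12 Å and C5-O2 at 2.30 Å. For comparison, the calculation returns a C4-C6 separation of 1.51 Å in the path's last minimum and C5-O2 at 1.45 Å at the end of the path.

Now, how much bond is there? A word on the terms: GFN2-xTB provided charges and Wiberg bond orders. At the transition state, the two new bonds carry a bond order of 0.29 for C4-C6 at the saddle and a bond order of 0.17 for C5-O2. Among the old bonds, you find a bond order of 1.63 for C4-C5, a bond order of 2.09 for C6-N3 and a bond order of 1.38 for N3-O2.

Which molecule gives up charge? Here is the answer: the cyclohexyl nitrile oxide has given up electron density at the transition state, and the substrate has taken up electron density at the saddle point.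

Last, the energy, and first its terms. For this step, values are gas-phase electronic energy, measured from the partners' complex. How high is the barrier, then? The calculation returns a barrier that comes to 17.7 kcal/mol. And the product side? There you have an energy change of -38.7 kcal/mol, between the two end minima. Just one starting arrangement and conformer of the partners was followed.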